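How high is the barrier of this step on palladium? The drawing gives the start and the end together: `[Pd:5]<-1([Br:3])(<-[P:4](C(C)C)(C(C)C)C(C)C)(<-[CH2:1]=[CH2:6]1)[c:2]1c(c(Cl)c(F)c(c1)Nc1ncc(C(F)(F)F)cc1Cl)F>>[Pd:5]<-12(<-[c:2]3(c(F)c(Cl)c(c(Nc4ncc(cc4Cl)C(F)(F)F)[cH]31)F)[CH2:1][CH2:6]2)(<-[P:4](C(C)C)(C(C)C)C(C)C)[Br:3]`. The step is the shift of an aryl carbon from palladium to a bound alkene. The aryl ring is a benzene ring bonded to Pd5 through C2. Going round from C2, it carries fluorine, then chlorine, then a second fluorine, and then a nitrogen link to a pyridine ring, which itself bears chlorine and a trifluoromethyl group. The source of energies and geometries is OrbMol v2 (a neural network potential). The ligands on Pd5 at the start include triisopropylphosphine and bromide. Pd5 also holds ethene side-on through C1 and C6, along with the aryl ring through C2.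

Which atoms take part in the change? As drawn, C2-C1 forms, Pd5-C1 breaks, Pd5-C2 loosens, C6-C1 drops from a double to a single bond and Pd5-C6 goes from a dative to a single bond. In the end structure, C1 is bonded to C2 and to C6, and C6 is bonded to Pd5, which places a chain of these carbons between the aryl ring and the metal. Three questions remain open in the drawing. How are the ligands arranged around the metal? At the start C2 stands across Pd5 from Br3, at the end C6 from P4, and no rearranged form was examined. How does the alkene lie at the outset? At the start the alkene already lies in the plane of the other ligands, and the cost of turning it from an upright form is not counted. What becomes of the aryl ring once C1 has attached to it? The ring that moved stays on Pd5 at the end, side-on through C2 and its neighbour.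

The distances then give the shape at the three points, beginning with the bond being made. C2-C1 is 2.69 Å before the step, 1.94 Å at the saddle point and 1.52 Å after the step. The bond from the metal to the migrating carbon comes next. Pd5-C2 is 2.02 Å before the step and 2.13 Å at the transition state. The contact between the metal and each end of the alkene follows its own course. Pd5-C1 is 2.41 Å before the step, 2.40 Å at the saddle point and 2.68 Å after the step. At the saddle point Pd5-C6 is 2.08 Å, after the step 2.03 Å. Within the former alkene, the carbons remain bonded throughout. Before the step C6-C1 is 1.35 Å, at the saddle point 1.42 Å, after the step 1.51 Å. The phosphine and the bromide complete the picture. Pd5-P4 comes to 2.37 Å at the saddle, against 2.30 Å before the step and 2.43 Å after the step. OrbMol v2 approximates ωB97M-V/def2-TZVPD, and a small network trained at this level on similar steps corrected the electronic energies. Pd5-Br3 goes from 2.53 Å through 2.47 Å in the transition structure to 2.44 Å. Values are gas-phase electronic energy, counted from the starting minimum. The step passes over a saddle point 16.8 kcal/mol above the start. One initial conformer lies behind the barrier. The end lies at 0.9 kcal/mol against the start, which counts as level. Only this step of the cycle was computed.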